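Look first at what sits on the reacting carbons of `CC(=O)/[CH:7]=[CH:5]/[CH2:8][CH2:1]/[CH:2]=[CH:6]/C`. C7 carries the acetyl group, and it is drawn with a double bond to C5. C6, at the other end of the chain, carries a methyl group and is drawn with a double bond to C2. Between the two alkenes lie the methylene carbons C8 and C1, joined by a single bond.

Which bonds must change to reach `CC(=O)[C@@H:7]([C@@H:6](C)[CH:2]=[CH2:1])[CH:5]=[CH2:8]`? C6-C7 forms. C1-C8 breaks. C2-C1 rises to a double bond and so does C8-C5. C6-C2 drops to a single bond and so does C5-C7. The six reacting atoms form a ring of six atoms at the transition state, and the path we follow is the boat, with the enone s-cis.

What would you say with only the drawings in hand? The forecaster reasoned that the acetyl and methyl groups sit on the very carbons that bond to each other. It reasoned that such end groups would favour a passage resembling two allyl fragments, and it expected the old sigma bond to stretch while the new one is still distant. The forecaster argued that the reactant has a conjugated enone and two internal alkenes, whereas the product would have only isolated vinyl groups and an unconjugated carbonyl. The step should therefore cost energy, and the saddle point was expected to be late. The forecaster thought that the boat shape and the s-cis enone would add to the barrier, and it thought that the acetyl group would give back only part of that. The forecaster pictured a single passage with one transition state and no intermediate.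

Now walk the path. Two conventions come before any number: energies are given in electronic energy at B3LYP-D3(BJ)/def2-SVP in the gas phase, unless something else is named, and a barrier is counted from the minimum at the reactant end of the path, and bond orders are Wiberg bond orders in the IAO basis.

Where do the two sigma bonds stand at the top? Keep your eye on both ends of the ring at once: at 50% of the stretch of the path in which the bonds change the electronic energy at B3LYP-D3(BJ)/def2-SVP in the gas phase is 38.5 kcal/mol above the minimum at the reactant end of the path, with C6-C7 at 2.37 Å (bond order 0.31), C1-C8 at 2.39 Å (0.29). On the location of the saddle point, the blind forecast that the transition state would be late does not hold: judged by how far the bond changes have come, the transition state is central.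

How high is the climb? The path's own top corresponds to a 38.5 kcal/mol barrier in electronic energy above the minimum at the reactant end of the path at B3LYP-D3(BJ)/def2-SVP in the gas phase. Single points on the same geometries yield a 46.7 kcal/mol barrier in electronic energy above the minimum at the reactant end of the path at ωB97M-V/def2-TZVP//B3LYP-D3(BJ)/def2-SVP in the gas phase. As to the height, the blind forecast of 41.0 kcal/mol for the barrier in electronic energy above the minimum at the reactant end of the path at B3LYP-D3(BJ)/def2-SVP in the gas phase lies 2.5 kcal/mol over the calculated value.

Which sigma bond moves ahead of the other? The blind forecast that C1-C8 would change before C6-C7 along the path holds: along the path C1-C8 changes before C6-C7.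

Does the path pause anywhere between the two ends? The forecast that the path would run in one stage holds: along the path the bonds change in one stage.

Go on now to the product end of the stretch and look at the same two carbon-carbon distances once more: at 100% of the stretch of the path in which the bonds change the electronic energy at B3LYP-D3(BJ)/def2-SVP in the gas phase is 22.4 kcal/mol above the minimum at the reactant end of the path, with C6-C7 at 1.71 Å (bond order 0.85), C1-C8 at 2.85 Å (0.02).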